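`O=C1CC[N+:2](=[CH2:8])[N-:1]1.C[C:4](CO)=[CH2:7]>>C[C@@:4]1(CO)[CH2:8][N:2]2CCC(=O)[N:1]2[CH2:7]1`

`O=C1CC[N+:2](=[CH2:8])[N-:1]1.CO[C:4](C)=[CH2:7]>>CO[C@@:4]1(C)[CH2:8][N:2]2CCC(=O)[N:1]2[CH2:7]1`

Read from left to right, both reactions drawn here are of one class: each is a 1,3-dipolar cycloaddition of an azomethine imine to an alkene.

The hydroxymethyl member and the methoxy member share one azomethine imine, `[CH2:8]=[N+:2]1CCC(=O)[N-:1]1`, whose five-membered ring holds two adjacent nitrogen atoms, two methylene carbons and a carbonyl carbon. N2 carries the formal positive charge and is double-bonded to an exocyclic methylene carbon, C8. N1 carries the formal negative charge and is bonded to the carbonyl carbon. The other molecule in each member is an alkene with a methylene end, C7, double-bonded to C4, and C4 bears a methyl group in both. Two bonds form in each reaction, C8-C4 and N1-C7, while C8-N2 and C4-C7 each drop to a single bond. The one group that is changed stands on C4: a hydroxymethyl group in `[CH2:7]=[C:4](C)CO` and a methoxy group in `[CH2:7]=[C:4](C)OC`. C4 gains a bond, so the changed group sits directly on a reacting atom, attached through carbon in the hydroxymethyl member and through oxygen in the methoxy member. The products, `C[C@@]1(CO)CN2CCC(=O)N2C1` and `CO[C@@]1(C)CN2CCC(=O)N2C1`, are bicycles of two five-membered rings that share the nitrogen-nitrogen bond.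

No lower barrier is named where the two lie within 1.0 kcal/mol; each structure is optimised at B3LYP-D3(BJ)/def2-SVP, and the harmonic frequencies are computed on it at the same level; the level and the medium stay the same throughout: B3LYP-D3(BJ)/def2-SVP, in the gas phase; the two barriers have the same kind of zero: the separated molecules; for the free energies every molecule counts as an ideal gas at 1 atm and 298.15 K; from two separated molecules a barrier in free energy also counts the free motion that is lost when the two move as one at the saddle point, which the electronic energy leaves out. In electronic energy the calculation gives 6.3 kcal/mol for the hydroxymethyl member and 13.4 kcal/mol for the methoxy member: the hydroxymethyl member has the lower barrier, by 7.1 kcal/mol. In free energy the barrier is 22.0 kcal/mol for the hydroxymethyl member and 28.3 kcal/mol for the methoxy member, a gap of 6.3 kcal/mol with the hydroxymethyl member as the lower. Between electronic energy and free energy the two barriers move by +15.7 kcal/mol (the hydroxymethyl member) and +14.9 kcal/mol (the methoxy member); the gap between the two, counted as the methoxy member's barrier less the hydroxymethyl member's, changes from +7.1 kcal/mol to +6.3 kcal/mol, by 0.8 kcal/mol. For the 105 pairs counted in this class, which 134 reactions make up, the same change of the kind of energy moves a barrier by 15.2 kcal/mol in the median and a pair's gap by 0.5 kcal/mol, sizes without sign; eight of ten gaps move by 1.0 kcal/mol or less; the order that is called in electronic energy, in 79 pairs, stands in free energy in 72, is turned round in none and is too close to call in 7; this pair is one of those counted. With a further pair of the class in view, what the gap is in electronic energy serves as the estimate in free energy, and eight of ten stay within 1.0 kcal/mol of that; against a gap's 0.5 kcal/mol, a barrier's own median move is 15.2 kcal/mol: twice as much or more; none of these numbers says how accurate the harmonic treatment is. Worked on this pair: a move of 0.8 kcal/mol, within the allowance of 1.0 kcal/mol; the pair's order holds: the hydroxymethyl member has the lower barrier in electronic energy and in free energy.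

How often such an estimate holds was counted on some computed cases of the class; for further cases it may hold less often.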